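Let me look at what is drawn: `C=[C:1](C)[CH2:2]O.C[NH:3][OH:5]>>O[CH3:2].C=[C:1](C)[N@@H+:3](C)[O-:5]`. C1 carries a methyl group and, through its double bond, a methylene end. C2 is bonded to C1 and carries a hydroxyl group. In the other molecule, N3 carries a methyl group and a hydrogen. O5 is bonded to N3 and carries H5.

Now I list what has to change. N3-C1 forms. C2-H5 forms. C2-C1 breaks. O5-H5 breaks. That makes two bonds that form and two that break, all in the same step. H5 passes from O5 to C2, and N3 takes the place of C2 on C1. One product is a small molecule with a single carbon, C2, which keeps its hydroxyl group. The other keeps the methyl group and the methylene end on C1. As drawn, it has a formal positive charge on N3 and a formal negative charge on O5.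

Two questions are open. How high is the barrier of this step? How far does that number differ from level to level?

The saddle point and the minima on both sides were optimised at B3LYP-D3(BJ)/def2-SVP. Every other level here is a single point on those geometries. I start with the geometry's own level. As a convention, energies are given in electronic energy at B3LYP-D3(BJ)/def2-SVP in the gas phase, unless something else is named, and a barrier is counted from the separated molecules. The calculation gives a 76.0 kcal/mol barrier in electronic energy above the separated molecules at B3LYP-D3(BJ)/def2-SVP in the gas phase. For the two sides I get a reaction energy of 25.3 kcal/mol in electronic energy between the separate, relaxed molecules of the two sides at B3LYP-D3(BJ)/def2-SVP in the gas phase.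

What part does the dispersion term play in that barrier? At B3LYP-D3(BJ)/def2-SVP, in electronic energy, the D3(BJ) dispersion term lowers the barrier, counted from the separated molecules, by 7.7 kcal/mol. Now I take that term away. Here I find an 83.6 kcal/mol barrier in electronic energy above the separated molecules at B3LYP/def2-SVP//B3LYP-D3(BJ)/def2-SVP in the gas phase. The two sides come out with a reaction energy of 26.7 kcal/mol in electronic energy between the separate, relaxed molecules of the two sides at B3LYP/def2-SVP//B3LYP-D3(BJ)/def2-SVP in the gas phase.

Next I turn to another single point. This one yields a 79.7 kcal/mol barrier in electronic energy above the separated molecules at M06-2X/def2-TZVP//B3LYP-D3(BJ)/def2-SVP in the gas phase. Its value for the two sides is a reaction energy of 23.3 kcal/mol in electronic energy between the separate, relaxed molecules of the two sides at M06-2X/def2-TZVP//B3LYP-D3(BJ)/def2-SVP in the gas phase. How far is that barrier from the one at the geometry's own level? In electronic energy in the gas phase, the change from B3LYP-D3(BJ)/def2-SVP to M06-2X/def2-TZVP//B3LYP-D3(BJ)/def2-SVP raises the barrier, counted from the separated molecules, by 3.7 kcal/mol.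

One more single point remains. The computed value is an 81.0 kcal/mol barrier in electronic energy above the separated molecules at ωB97M-V/def2-TZVP//B3LYP-D3(BJ)/def2-SVP in the gas phase. For the two sides I have a reaction energy of 24.1 kcal/mol in electronic energy between the separate, relaxed molecules of the two sides at ωB97M-V/def2-TZVP//B3LYP-D3(BJ)/def2-SVP in the gas phase. I ask the same question again. In electronic energy in the gas phase, the change from B3LYP-D3(BJ)/def2-SVP to ωB97M-V/def2-TZVP//B3LYP-D3(BJ)/def2-SVP raises the barrier, counted from the separated molecules, by 5.0 kcal/mol.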